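`C[Si](C)(C)C[N:2]=[N+:9]=[N-:1].FC[C:7]#[CH:3]>>C[Si](C)(C)C[n:2]1[n:9][n:1][cH:3][c:7]1CF`

`C=C[N:2]=[N+:9]=[N-:1].FC[C:7]#[CH:3]>>C=C[n:2]1[n:9][n:1][cH:3][c:7]1CF`

The two reactions drawn here belong to one class: read from left to right, each is a 1,3-dipolar cycloaddition of an azide to an alkyne.

The alkyne is the same in the (trimethylsilyl)methyl member and the vinyl member: a three-carbon chain with a terminal triple bond, in which C3 carries a hydrogen and C7 carries a fluoromethyl group. Each member joins this alkyne to an organic azide, an unbranched chain of three nitrogen atoms: N2 bears the carbon substituent, N9 in the middle has a formal positive charge, and N1 at the free end has a formal negative charge. In both reactions two bonds form, N2-C7 and N1-C3, and no bond breaks. N9-N1 and C7-C3 stay in place as bonds of the new ring. The one group that is changed sits on N2, an atom that takes part in a new bond. In the (trimethylsilyl)methyl member it is a methylene carbon attached to a silicon atom with three methyl groups; in the vinyl member it is a two-carbon unit with a carbon-carbon double bond, attached to N2 through one of its two carbons. Each product is a five-membered triazole ring of N2, N9, N1, C3 and C7, with the hydrogen on C3, the fluoromethyl group on C7 and the changed group on N2, next to C7.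

No lower barrier is named where the two lie within 1.0 kcal/mol; either member's barrier starts from the separated molecules; every barrier below is computed at B3LYP-D3(BJ)/def2-SVP in the gas phase; both kinds of energy are computed on one set of geometries, optimised at B3LYP-D3(BJ)/def2-SVP, with the harmonic frequencies from there; zero-point-corrected means that the zero-point energy of the harmonic vibrations is added to the electronic energy.

For the (trimethylsilyl)methyl member the barrier in electronic energy is 11.2 kcal/mol, for the vinyl member it is 12.7 kcal/mol; the gap is 1.5 kcal/mol, and the lower barrier is the (trimethylsilyl)methyl member's.

The barriers in the zero-point-corrected energy are 12.2 kcal/mol for the (trimethylsilyl)methyl member and 13.4 kcal/mol for the vinyl member: the two lie 1.2 kcal/mol apart, and the (trimethylsilyl)methyl member has the lower barrier.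

Going from electronic energy to the zero-point-corrected energy, the barrier of the (trimethylsilyl)methyl member moves by +1.0 kcal/mol, that of the vinyl member by +0.7 kcal/mol; the vinyl member's barrier less the (trimethylsilyl)methyl member's makes a gap of +1.5 kcal/mol before the change and of +1.2 kcal/mol after, a move of 0.3 kcal/mol.

Taking the counted pairs of the class together, 420 pairs of 327 reactions, by size, the median move is 0.7 kcal/mol for a barrier and 0.1 kcal/mol for a gap, and eight gaps of ten move by 0.2 kcal/mol or less; of the 226 pairs whose gap is called in electronic energy, the order in the zero-point-corrected energy is the same in 208, the reverse in none and too close to call in 18; this pair is among those counted.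

As for a further pair of this class, the gap in the zero-point-corrected energy is estimated as the gap in electronic energy, plus or minus 0.2 kcal/mol in eight cases of ten; against a gap's 0.1 kcal/mol, a barrier's own median move is 0.7 kcal/mol: twice as much or more; none of these numbers says how accurate the harmonic treatment is.

This pair's gap moves by 0.3 kcal/mol, beyond the allowance of 0.2 kcal/mol; the pair's order holds: the (trimethylsilyl)methyl member has the lower barrier in electronic energy and in the zero-point-corrected energy.

How often such an estimate holds was counted on some computed cases of the class; for further cases it may hold less often.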